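The bonds to be made in `C/[CH:5]=[CH:6]\N.N=[C:3]=[O:9]>>[H]/N=[C:3]1\[O:9][CH:6](N)[CH:5]1C` are C5-C3 and C6-O9; C6-C5 and C3-O9 each drops to a single bond. The steps of one class all share one pattern of changing bonds between the same elements; in this step a carbon-carbon bond forms, a carbon-oxygen bond forms, a carbon-carbon double bond becomes a single bond and a carbon-oxygen double bond becomes a single bond; the members are steps that start from two molecules, taken from a public data set and computed anew. Membership goes by the changing bonds and by which of them share an atom, not by what else the molecules bear; the largest member has 10 non-hydrogen atoms.

One molecule is an alkene that carries an amino group. Its C5 and C6 share the double bond; C5 bears a methyl group and a hydrogen, C6 bears the amino group and a hydrogen, and the two groups are drawn cis. The other molecule is isocyanic acid, whose C3 holds two double bonds, one to O9 and one to a nitrogen bearing a hydrogen. Neither molecule has a formal charge as drawn, and neither has a ring. C5 is the alkene carbon that meets C3, and C6 is the one that meets O9. The product holds a four-membered ring of C3, O9, C6 and C5, closed by the two new bonds. C3 now bears the ring oxygen O9, the ring carbon C5 and an exocyclic imine nitrogen with its hydrogen; C5 bears the methyl group, and C6 bears O9 and the amino group.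

The two barriers told here count from the separated molecules; in this class two molecules meet at the saddle point; all at B3LYP-D3(BJ)/def2-SVP in the gas phase, the geometries and harmonic frequencies too. At absolute zero the vibrations still hold energy, the zero-point energy; its change up to the saddle point corrects the electronic barrier. This step's barrier: 25.3 kcal/mol in electronic energy, 28.1 kcal/mol with zero-point energy; the correction is +2.8 kcal/mol. 181 of this class's steps give a median correction of +1.0 kcal/mol; their middle four fifths span +0.1 kcal/mol to +2.0 kcal/mol; the step told here lies over that range. The rule to carry over: electronic barrier plus 1.0 kcal/mol gives the barrier with zero-point energy, within 1.0 kcal/mol for at least four in five counted steps. 25.3 kcal/mol plus 1.0 kcal/mol makes 26.3 kcal/mol; computed: 28.1 kcal/mol; the gap, 1.8 kcal/mol, lies outside the margin.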